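`Clc1cccc(/[CH:6]=[S+:7]/[O-:4])c1.C[C:5]#[C:9]C=O`

Notes to self: one step, read from the drawing outward.

C6 carries one hydrogen and a chlorophenyl ring, with the chlorine meta to the ring carbon bonded to C6. C6 is double-bonded to S7, and S7 holds O4; formally S7 is positive and O4 negative. In the other molecule C5 and C9 are joined by a triple bond, with a methyl group on C5 and a formyl group on C9.

As drawn: `Clc1cccc(/[CH:6]=[S+:7]/[O-:4])c1.C[C:5]#[C:9]C=O>>C[C:5]1=[C:9](C=O)[C@@H:6](c2cccc(Cl)c2)[S:7][O:4]1`.

The step drawn here, read from left to right, is a 1,3-dipolar cycloaddition of a sulfine (a thiocarbonyl oxide) to an alkyne.

Reading the right-hand side: C6-C9 forms and O4-C5 forms. These are the two new bonds. The carbon with the aryl ring ends up bonded to the alkyne carbon with the formyl group, and O4 ends up bonded to the alkyne carbon with the methyl group. The product ring has five atoms: C5, C9, C6, S7 and O4. C6-S7 drops to a single bond. C9-C5 is drawn triple on the left and double on the right, and both of its substituents stay in place. C6 now has four different neighbours: hydrogen, the aryl ring, C9 and S7. The formal charges are gone from S7 and O4. The formyl group is drawn the same on both sides.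

The drawing gives no energies, and from here on the calculation takes over. The level is B3LYP-D3(BJ)/def2-SVP in the gas phase and the energies are given in electronic energy, unless something else is named; a barrier is counted from the complex of the two partners. Also, by bond order is meant the Wiberg bond order in the IAO basis.

The atoms to watch along the path are C6, C9, O4 and C5. 2% into the stretch of the path in which the bonds change, the electronic energy at B3LYP-D3(BJ)/def2-SVP in the gas phase stands at 9.3 kcal/mol above the complex of the two partners; C6-C9 is 2.73 Å long (bond order 0.05), O4-C5 is 2.45 Å long (0.08).

Where does the transition state lie? The transition state comes at 32% of the stretch of the path in which the bonds change.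

How far have the two forming bonds come there? The two forming bonds have made 29% of their change in bond order at the transition state, on average: by that measure (under 40% early, over 60% late) it is early; where it lies on the way, in per cent of the stretch, is another measure.

How high is that transition state? The calculation gives a 17.2 kcal/mol barrier in electronic energy above the complex of the two partners at B3LYP-D3(BJ)/def2-SVP in the gas phase. Next to it stands a 22.7 kcal/mol barrier in electronic energy above the complex of the two partners at ωB97M-V/def2-TZVP//B3LYP-D3(BJ)/def2-SVP in the gas phase.

The path runs in one stage.

Back to C6-C9 and O4-C5, with the energy beside them. 49% into the stretch of the path in which the bonds change, the electronic energy at B3LYP-D3(BJ)/def2-SVP in the gas phase stands at 9.1 kcal/mol above the complex of the two partners; C6-C9 is 2.19 Å long (bond order 0.50), O4-C5 is 1.67 Å long (0.72).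

At 49% of that stretch the path is not yet at its end: the energy there lies 67.7 kcal/mol above the minimum at the product end of the path.

The step has a reaction energy of -58.6 kcal/mol in electronic energy between the minima at the two ends of the path at B3LYP-D3(BJ)/def2-SVP in the gas phase. Oxidised sulfur needs a larger basis than def2-SVP. B3LYP-D3(BJ)/def2-SVP puts this step's reaction energy too low: on the same geometries ωB97M-V/def2-TZVP gives -52.9 kcal/mol.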